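Question: in the rearrangement `C[C:6](=O)[C:9]1(C)C[C:2](C)=[N:1][O:3]1>>C[C:6](=O)[C@:2]1(C)C[C-:9](C)[O+:3]=[N:1]1`, which bonds change, what does the saddle point look like, and how high is the barrier?

The reactant `C[C:6](=O)[C:9]1(C)C[C:2](C)=[N:1][O:3]1` is a five-membered ring that holds O3, N1, C2, a methylene carbon and C9. C9 is a quaternary ring carbon: it carries a methyl group, the acetyl group through its carbonyl carbon C6, the ring oxygen O3 and the methylene carbon. C2 carries a methyl group, is drawn with a double bond to N1, and sits on the other side of the same methylene carbon. In the product `C[C:6](=O)[C@:2]1(C)C[C-:9](C)[O+:3]=[N:1]1` the acetyl group stands on C2. The drawing puts a negative formal charge on C9 and a positive one on O3, with the double bond now between O3 and N1. Two bonds change in connectivity: C6-C2 forms and C9-C6 breaks. C2-N1 drops to a single bond. The reacting atoms C6, C9, C2 and the methylene carbon between them make up a ring of four atoms at the transition state.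

The forecaster reasoned that the charge-separated product should lie high above the reactant, since the acetyl group would no longer stand next to the negative carbon. From that, the forecaster inferred that the saddle point should look like the product. It reasoned that the new bond would be the more developed of the two, and that the old bond would be stretched to a somewhat greater distance than the new one. The forecaster thought that the carbonyl group could interact with both carbon termini at once and that this would keep the barrier from being larger than it guessed. It expected the bridging geometry and the charge separation to push the barrier up.

Now the geometry of the saddle point. The calculation gives this comparison of the two distances: C9-C6 at the transition state, 2.35 Å, is longer than C6-C2, 1.93 Å. On the forming bond: the blind forecast of 2.05 Å for C6-C2 at the transition state was 0.12 Å too long, which counts as a hit. On the breaking bond: the forecast of 2.15 Å for C9-C6 was 0.20 Å too short.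

The next question is how far each bond has changed; for that, by bond order is meant the Wiberg bond order in the IAO basis, by charge the IAO charge, at B3LYP-D3(BJ)/def2-SVP on the data set's geometries. The calculation gives a C6-C2 bond order of 0.51 at the transition state and a C9-C6 bond order of 0.27. As shares of the whole change: C6-C2 has made 56% of its change in bond order, and C9-C6 has made 72% of its change in bond order. On the comparison of the two bonds: the blind forecast that C6-C2 would be further along than C9-C6 at the transition state has the numbers leaning against it: they put C9-C6 ahead, though not by enough on every measure for a firm call. The ring bonds respond as well, with a C9-O3 bond order of 1.18 at the transition state and a C2-N1 bond order of 1.30. On the position of the saddle point between the two sides: this is a late transition state.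

Last come the energies, and here the level is B3LYP-D3/TZVP in the gas phase and the energies are given in electronic energy, unless something else is named; a barrier is counted from the reactant as the data set optimised it on its own. The RGD1 data set reports no path followed from this saddle point at a DFT level; it assigned the saddle point to this reaction with a trained classifier; the energies, at B3LYP-D3/TZVP, are the set's own, and the bond orders and charges are ours, at B3LYP-D3(BJ)/def2-SVP on the set's geometries. For the forward direction the calculation gives a barrier of 59.8 kcal/mol in electronic energy at B3LYP-D3/TZVP in the gas phase (above the reactant as the data set optimised it on its own). On this number: the blind forecast of 48.0 kcal/mol for the barrier in electronic energy at B3LYP-D3/TZVP in the gas phase (above the reactant as the data set optimised it on its own) was 11.8 kcal/mol too low. Comparing the two sides, the calculation gives a reaction energy in electronic energy at B3LYP-D3/TZVP in the gas phase (between the molecules of the two sides, each as the data set optimised it on its own) that comes to 43.9 kcal/mol. For the way back the calculation gives a 16.0 kcal/mol reverse barrier in electronic energy at B3LYP-D3/TZVP in the gas phase (above the product as the data set optimised it on its own).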